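Student: How high is the barrier for the allyl shift in `[CH2:13]=[CH:11][CH2:4][O:5][c:6]1[cH:12][cH:9][c:10](S(C)(=O)=O)[cH:8][cH:1]1`, and what does that number depend on?

Tutor: Start with the drawn structures. The reactant is a benzene ring that carries an allyloxy group on C6 and a methylsulfonyl group on C10, the ring carbon opposite C6. The ether oxygen O5 links C6 to the methylene carbon C4; then come C11 and the terminal alkene carbon C13. Next to C6 in the ring stands C12, which bears a hydrogen. With labels, the step is `CS(=O)(=O)[c:10]1[cH:9][cH:12][c:6]([O:5][CH2:4][CH:11]=[CH2:13])[cH:1][cH:8]1>>CS(=O)(=O)[C:10]1=[CH:9][C@H:12]([CH2:13][CH:11]=[CH2:4])[C:6](=[O:5])[CH:1]=[CH:8]1`.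

Now read which bonds must change. C12-C13 forms, and O5-C4 breaks. C6-O5 rises to a double bond, so the product has a ketone at C6. C4-C11 rises to a double bond, while C11-C13 drops to a single bond: the allyl group ends up attached through its other end. In the product `[CH2:4]=[CH:11][CH2:13][C@H:12]1[CH:9]=[C:10](S(C)(=O)=O)[CH:8]=[CH:1][C:6]1=[O:5]`, C12 holds four single bonds, one of them to its hydrogen, and the sulfonyl group still stands on C10.

At the saddle point, the atoms O5, C4, C11, C13, C12 and C6 form a ring of six, and the calculation finds it in a chair shape. The remaining labelled ring carbons lie outside that ring, and bonds among them change as well.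

What does this rearrangement cost, and where does the product lie in energy? For the energies a convention is needed: what follows is electronic energy at B3LYP-D3(BJ)/def2-SVP in the gas phase wherever nothing else is named, with each barrier counted from the reactant at its lowest located minimum. For the product side, the optimised structures yield a 12.2 kcal/mol reaction energy in electronic energy between the separate, relaxed molecules of the two sides at B3LYP-D3(BJ)/def2-SVP in the gas phase.

The second part of your question asks what other levels give when applied to the same structures. What does each give for the reaction energy? Take the level with the same basis set first: it returns a 12.0 kcal/mol reaction energy in electronic energy between the separate, relaxed molecules of the two sides at PBE0-D3(BJ)/def2-SVP//B3LYP-D3(BJ)/def2-SVP in the gas phase. The level with the other basis set returns a 10.7 kcal/mol reaction energy in electronic energy between the separate, relaxed molecules of the two sides at ωB97M-V/def2-TZVP//B3LYP-D3(BJ)/def2-SVP in the gas phase.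

And the barrier itself? Here is your answer: keeping the structures of the saddle point and of the minima on both sides as B3LYP-D3(BJ)/def2-SVP gave them, the barrier in electronic energy above the reactant at its lowest located minimum in the gas phase is 34.9 kcal/mol at B3LYP-D3(BJ)/def2-SVP, 38.2 kcal/mol at PBE0-D3(BJ)/def2-SVP and 40.7 kcal/mol at ωB97M-V/def2-TZVP.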